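Start with the groups around the reacting atoms in `CCC(=O)[C:5](/[CH:7]=[N:1]/C)=[C:3](\C)[CH3:4]>>CCC(=O)/[C:5](=[CH:7]/[NH:1]C)[C:3](C)=[CH2:4]`. The step drawn here, read from left to right, is a [1,5] sigmatropic shift of hydrogen from a methyl group, cis to the imine carbon and facing the lone pair of nitrogen, to the nitrogen of a 1-azadiene, giving a dienamine. The reactant, `CCC(=O)C(/C=N/C)=C(C)C`, is an open chain that holds an imine and a ketone. The ketone carbonyl stands on C5, and an ethyl group completes that ketone. N1 carries a methyl group, and C7 carries one hydrogen. C3 carries two methyl groups as drawn: C4, one of whose hydrogens is H4, and a second one that bears no label. The product, `[CH2:4]=[C:3](C)/[C:5](=[CH:7]\[NH:1]C)C(=O)CC`, is the dienamine of the step, an isomer of the reactant. Its N1 is an amine nitrogen, with the former H4 and the methyl group on it, and C4 is a methylene end. Of the bonds to hydrogen, N1-H4 is new on the product side and C4-H4 is gone. C4-C3 rises to a double bond and C5-C7 rises to a double bond. C3-C5 drops to a single bond and C7-N1 drops to a single bond. The imine carbon C7 now bears the nitrogen as an amino group, and the ketone carbonyl on C5 stands at the other end of the new double bond. In this class one molecule becomes another; for both reaction energies the reactant side's energy is taken off the product side's: a difference between the reactant and the product, each at its lowest located minimum; everything here is at B3LYP-D3(BJ)/def2-SVP in the gas phase, the geometries and harmonic frequencies too. This step has an electronic reaction energy of -4.4 kcal/mol; with zero-point energy it stands at -3.6 kcal/mol: a correction of +0.8 kcal/mol. With the count of molecules unchanged no vibration is won from free motion or lost to it; each vibration holds zero-point energy even at absolute zero, and the correction comes from how stiff the vibrations are on either side. Class aside, over 14,077 computed steps in which one molecule becomes another, none larger than 26 non-hydrogen atoms, the corrections centre on a median of 0.0 kcal/mol, with four in five between -0.9 kcal/mol and +1.8 kcal/mol; where no class is known, nothing is added to the electronic reaction energy; keep a margin of 1.8 kcal/mol. The 71 steps counted for this class have their median correction at +0.9 kcal/mol, and four in five of the corrections lie between +0.8 kcal/mol and +1.2 kcal/mol; this step's own correction lies at the lower end of that range. To estimate the reaction energy with zero-point energy of a further step of this class, add 0.9 kcal/mol to its electronic reaction energy and allow 0.3 kcal/mol, that range's farthest reach from its median; the margins told here describe the correction's spread, not the reaction energy's accuracy. Here the rule by the count of molecules leaves -4.4 kcal/mol as it stands, and the calculation gives -3.6 kcal/mol: a gap of 0.8 kcal/mol, inside that rule's margin of 1.8 kcal/mol. With the class known, -4.4 kcal/mol plus 0.9 kcal/mol comes to -3.5 kcal/mol, which leaves 0.1 kcal/mol to the computed -3.6 kcal/mol, inside the class's margin of 0.3 kcal/mol; on this step the class's rule is the closer of the two.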